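`CC[C:9](=[CH2:6])[N-:5][N+:1]#[C:4]c1ccccc1>>CC[C:9]1=[N:5][N:1]=[C:4](c2ccccc2)[CH2:6]1`

`FC(F)[C:9](=[CH2:6])[N-:5][N+:1]#[C:4]c1ccccc1>>FC(F)[C:9]1=[N:5][N:1]=[C:4](c2ccccc2)[CH2:6]1`

Each of the two reactions drawn here, read from left to right, is a 1,5-electrocyclisation of an N-vinyl nitrile imine.

The single change between the two structures is the group on C9: the ethyl member carries an ethyl group at that carbon, the difluoromethyl member a difluoromethyl group. Each reactant is an open chain. A phenyl group stands on C4, C4 is triply bonded to N1, N1 bears a formal positive charge, N5 bears a formal negative charge, and N5 is joined to C9, which is doubly bonded to the methylene end C6. The same changes apply in both members. C4-C6 forms, the one new bond, joining the two ends of the chain; no bond breaks as drawn. C4-N1 goes from a triple to a double bond, N5-C9 rises to a double bond, and C9-C6 drops to a single bond. The varied group sits next to C6, an atom that gains a bond; C9 itself gains no neighbour and loses none. Each product is a neutral five-membered ring of C4, N1, N5, C9 and C6, with C6 as a ring methylene between C4 and C9, the phenyl group on C4 and the ethyl or difluoromethyl group on C9.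

The kind of energy and the level stay the same throughout: electronic energy, at B3LYP-D3(BJ)/def2-SVP; the two barriers have the same kind of zero: the reactant at its lowest located minimum; both media use one set of geometries, optimised in the gas phase; a gap is called only where it is larger than 1.0 kcal/mol.

In the gas phase, the ethyl member has a barrier of 17.2 kcal/mol and the difluoromethyl member one of 18.2 kcal/mol, a gap of 1.0 kcal/mol: too close to call.

In a conductor-like polarizable continuum model of toluene the calculation gives 16.8 kcal/mol for the ethyl member and 17.9 kcal/mol for the difluoromethyl member: the two lie 1.1 kcal/mol apart, and the ethyl member has the lower barrier.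

The change from the gas phase to the conductor-like model of toluene moves the ethyl member's barrier by -0.4 kcal/mol and the difluoromethyl member's by -0.3 kcal/mol; with its sign, as the difluoromethyl member's barrier less the ethyl member's, the gap reads +1.0 kcal/mol and then +1.1 kcal/mol: a move of 0.1 kcal/mol.

Across 86 counted pairs of 59 reactions in this class, a single barrier moves by a median of 0.3 kcal/mol, the gap of a pair by a median of 0.2 kcal/mol, signs left aside; eight of ten gaps stay within 0.4 kcal/mol; where the gap is called in the gas phase, in 41 pairs, the order holds in the conductor-like model of toluene in 32, turns in none and is too close to call in 9; this pair is one of those counted.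

When a further pair of the class is taken up, the gap in the conductor-like model of toluene is estimated as the gap in the gas phase, plus or minus 0.4 kcal/mol in eight cases of ten; against a gap's 0.2 kcal/mol, a barrier's own median move is 0.3 kcal/mol: more, but not twice as much; how true the continuum model is lies outside these numbers.

This pair's gap moves by 0.1 kcal/mol, within the allowance of 0.4 kcal/mol; in the gas phase the two are too close to call; in the conductor-like model of toluene the ethyl member has the lower barrier.

How often such an estimate holds was counted on some computed cases of the class; for further cases it may hold less often.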